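At the reactant end of the path there are two molecules, a six-membered ring with three nitrogen atoms and a terminal alkyne, and the step as drawn is `COC[c:9]1nc[cH:3][n:8][n:1]1.Fc1ccc([C:5]#[CH:2])cc1>>COC[c:9]1nc[cH:3][c:5](-c2ccc(F)cc2)[cH:2]1.[N:8]#[N:1]`. As drawn, from left to right, this step is a Diels-Alder reaction of a triazine or pyridazine with an alkyne in which dinitrogen leaves in the same kinetic step. From the saddle point the path followed at this level leads down to the aromatic ring and dinitrogen and passes the bicyclic adduct's geometry without stopping at a minimum.

In the ring, C9 carries the methoxymethyl group and is bonded to N1, N1 is bonded to N8, and N8 is bonded to C3, which bears a hydrogen. C9 and C3 therefore stand opposite each other in the ring, with N1 and N8 between them on one side. The remaining two ring atoms, one nitrogen and one carbon, carry no label, and none of their bonds is among those drawn as forming or breaking. The alkyne links C2, which bears a hydrogen, to C5, which bears the fluorophenyl group. The drawing pairs the ends: C2 goes to C9 and C5 goes to C3. Two bonds form, C9-C2 and C3-C5. Two bonds break, C9-N1 and N8-C3, and N1 and N8 leave as dinitrogen. The product ring has six members, one of them nitrogen.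

What follows is electronic energy at B3LYP-D3(BJ)/def2-SVP in the gas phase, with each barrier counted from the complex of the two partners, wherever nothing else is named. The charges are IAO charges and the bond orders are of Wiberg's kind, in the IAO basis. The atoms to look at are the pair C9 and C2, the pair C3 and C5, and the bonds C9-N1 and N8-C3. On the computed path, once 1% of the stretch of the path in which the bonds change lies behind, the electronic energy at B3LYP-D3(BJ)/def2-SVP in the gas phase has come to 17.4 kcal/mol above the complex of the two partners; C9-C2 measures 2.40 Å (bond order 0.10), C3-C5 measures 2.59 Å (0.07), C9-N1 measures 1.35 Å (1.36), N8-C3 measures 1.34 Å (1.43).

Where on the path does the transition state lie? The transition state is reached at 16% of the stretch of the path in which the bonds change. The climb to it is a barrier that comes to 26.5 kcal/mol in electronic energy above the complex of the two partners at B3LYP-D3(BJ)/def2-SVP in the gas phase. Beside it stands a barrier that comes to 27.7 kcal/mol in electronic energy above the complex of the two partners at ωB97M-V/def2-TZVP//B3LYP-D3(BJ)/def2-SVP in the gas phase.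

How far have the four forming and breaking bonds come at that point? Early or late is judged here by the bond orders: on average the four forming and breaking bonds have come 20% of their way at the transition state (early under 40%, late over 60%), which makes it early; the place on the way, in per cent of the stretch, is a second measure. How do C9-C2 and N8-C3 stand there, and C3-C5 and C9-N1? At the transition state, N8-C3 is less advanced than C9-C2, and at the transition state, C3-C5 and C9-N1 are about equally far along.

Do the four bonds change together or one after the other? Along the path C9-N1 lags behind C9-C2, and along the path C3-C5 changes before N8-C3. For the forming bonds, C9-C2 reaches half of its change at 26% of the stretch of the path in which the bonds change, and C3-C5 reaches half of its change at 32% of that stretch. For the breaking bonds, C9-N1 reaches half of its change at 67% of that stretch, and N8-C3 reaches half of its change at 67% of that stretch. The path runs in two stages through a single transition state, with no minimum between them.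

What do C9-N1 and N8-C3 measure further on, and how do C9-C2 and C3-C5 stand there? Next on the path, once 74% of the stretch of the path in which the bonds change lies behind, the electronic energy at B3LYP-D3(BJ)/def2-SVP in the gas phase has come to 21.7 kcal/mol below the complex of the two partners; C9-C2 measures 1.47 Å (bond order 1.12), C3-C5 measures 1.47 Å (1.11), C9-N1 measures 1.82 Å (0.52), N8-C3 measures 1.79 Å (0.56). The point at 74% of that stretch is not the path's end: its energy stands 71.9 kcal/mol above the minimum at the product end of the path. The whole step has a reaction energy that comes to -93.6 kcal/mol in electronic energy between the minima at the two ends of the path at B3LYP-D3(BJ)/def2-SVP in the gas phase.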